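The bonds to be made and broken can be read from `[c:9]1c(OC[CH:6]=[CH2:3])c(C(=O)NC2CCCCC2)cc(N)c1>>C1Oc2c(cc(N)c[c:9]2[CH2:3][CH:6]1)C(=O)NC1CCCCC1`. C3-C9 forms, C3-C6 turns into a single bond, and no bond is drawn as breaking. The reaction is a six-membered ring closure by an aryl radical on an allyl group. Which groups sit on or next to the reacting atoms? C9 is the radical carbon of the benzene ring. One of its ring neighbours bears a hydrogen, and the other holds the oxygen of the allyl group. C6 carries one hydrogen and is joined to the methylene group on that oxygen, and C3 is the terminal methylene carbon of the double bond. The amide group with its cyclohexyl substituent stands on the other ring neighbour of the oxygen-bearing carbon, and the amino group stands para to that carbon. In the product, a new six-membered ring holds the oxygen and shares an edge with the benzene ring, and the radical site lies on a ring carbon bearing one hydrogen. How far apart do C3 and C9 stand at the transition state, and how long is C3-C6 there? The transition state has C3-C9 of length 2.31 Å at the saddle and C3-C6 measuring 1.35 Å in the transition structure. Beside these stand C3-C6 measuring 1.32 Å at the start of the path and C3-C6 measuring 1.49 Å at the product end. The new bond comes out with C3-C9 of length 1.51 Å at the end of the path. What is the barrier, and where does the energy of the product lie? For the energies, counting starts at the minimum on the reactant side, in gas-phase free energy (1 atm, 298 K, low modes treated after Grimme). Geometries and energies were computed with a neural network potential, OrbMol v2. The calculation gives an 8.2 kcal/mol barrier for this ring closure. Computed for the whole step is a -36.2 kcal/mol reaction energy, between the minima at either end. The barrier comes from one starting conformer. The potential approximates ωB97M-V in def2-TZVPD.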